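Hang nine different groups on the same small ring beside an acyl azide: how much does that move the barrier for losing nitrogen?

Take the 3-furyl member as the model, `O=[C:9]([N:8]=[N+:3]=[N-:7])[C:2]1(c2ccoc2)CC1>>[N:7]#[N:3].O=[C:9]=[N:8][C:2]1(c2ccoc2)CC1`. Every member is built on a three-membered carbon ring. One ring carbon, C2, carries both the varied group and the carbonyl carbon C9, and C9 holds the azide chain N8, N3, N7. In the drawn reaction C2-N8 forms, C2-C9 breaks and N8-N3 breaks, and C9-N8 rises to a double bond. C2, with its ring and its group, moves from C9 over to N8. N3 and N7 leave as `N#N`, and the isocyanate `O=C=NC1(c2ccoc2)CC1` remains.

What differs is the group on C2 alone, and it sits directly on the carbon that moves. Five members put an unsaturated ring there: 3-furyl, phenyl, 4-chlorophenyl, 2-chlorophenyl and 3,5-difluorophenyl. In `[N-:7]=[N+:3]=[N:8][C:9](=O)[C:2]1(c2ccccc2Cl)CC1` the chlorine stands on the ring carbon next to the one bonded to C2, and in `[N-:7]=[N+:3]=[N:8][C:9](=O)[C:2]1(c2ccc(Cl)cc2)CC1` it stands opposite that carbon. The cyclobutyl and propyl members put plain saturated carbon on C2. The acetoxymethyl member also attaches through a saturated carbon, with an ester oxygen bonded to it. The formyl member stands alone: the atom on C2 is a carbonyl carbon.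

How high is the climb, and do these groupings show up in it? One convention covers the energies: unless something else is named, an energy here is an electronic energy at ωB97M-V/def2-TZVP on geometries from B3LYP-D3(BJ)/def2-SVP in the gas phase, and a barrier is counted from the reactant at its lowest located minimum.

Start with a pair of unsaturated rings: in the calculation, the barrier in electronic energy above the reactant at its lowest located minimum at ωB97M-V/def2-TZVP//B3LYP-D3(BJ)/def2-SVP in the gas phase for the 3-furyl member, 30.9 kcal/mol, and that for the 4-chlorophenyl member, 30.5 kcal/mol, are about the same. Now set the 2-chlorophenyl member beside a saturated ring: the barrier in electronic energy above the reactant at its lowest located minimum at ωB97M-V/def2-TZVP//B3LYP-D3(BJ)/def2-SVP in the gas phase for the 2-chlorophenyl member, 32.2 kcal/mol, is higher than that for the cyclobutyl member, 31.1 kcal/mol. Phenyl against formyl is the next pair: the barrier in electronic energy above the reactant at its lowest located minimum at ωB97M-V/def2-TZVP//B3LYP-D3(BJ)/def2-SVP in the gas phase for the phenyl member, 30.6 kcal/mol, is lower than that for the formyl member, 31.7 kcal/mol. For the two open chains, the barrier in electronic energy above the reactant at its lowest located minimum at ωB97M-V/def2-TZVP//B3LYP-D3(BJ)/def2-SVP in the gas phase for the propyl member, 30.7 kcal/mol, and that for the acetoxymethyl member, 31.2 kcal/mol, are about the same. The remaining ring comes in with a barrier for the 3,5-difluorophenyl member of 30.7 kcal/mol in electronic energy above the reactant at its lowest located minimum at ωB97M-V/def2-TZVP//B3LYP-D3(BJ)/def2-SVP in the gas phase. All of this sits inside a range of 1.7 kcal/mol between the lowest and the highest value of the barrier in electronic energy above the reactant at its lowest located minimum at ωB97M-V/def2-TZVP//B3LYP-D3(BJ)/def2-SVP in the gas phase in the series.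

What about the other end of the reaction: does the energy of the products relative to the azide change along with the barrier? In rising order of the reaction energy in electronic energy between the separate, relaxed molecules of the two sides at ωB97M-V/def2-TZVP//B3LYP-D3(BJ)/def2-SVP in the gas phase: the formyl member, -52.1 kcal/mol, and the acetoxymethyl member, -51.5 kcal/mol, about the same; the propyl member, -50.4 kcal/mol, and the 3-furyl member, -50.2 kcal/mol, and the phenyl member, -50.2 kcal/mol, and the cyclobutyl member, -50.1 kcal/mol, and the 4-chlorophenyl member, -50.0 kcal/mol, and the 3,5-difluorophenyl member, -49.8 kcal/mol, and the 2-chlorophenyl member, -49.4 kcal/mol, about the same. Across the series the barrier in electronic energy above the reactant at its lowest located minimum at ωB97M-V/def2-TZVP//B3LYP-D3(BJ)/def2-SVP in the gas phase shows no usable straight-line relation with the reaction energy in electronic energy between the separate, relaxed molecules of the two sides at ωB97M-V/def2-TZVP//B3LYP-D3(BJ)/def2-SVP in the gas phase.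

The next place to look is the transition state itself. For what comes now, bond orders are Wiberg bond orders in the IAO basis and charges are IAO charges, at B3LYP-D3(BJ)/def2-SVP. How far along is the reaction at that point? The transition state is early in all nine members.

Where does N8-N3 stand against the other two bonds on the move? N8-N3 is further along than C2-N8 at the transition state of the 2-chlorophenyl member, and at the transition state of the 2-chlorophenyl member, N8-N3 is further along than C2-C9. With the carbonyl group on C2, at the transition state of the formyl member, C2-N8 is less advanced than N8-N3, and at the transition state of the formyl member, C2-C9 is less advanced than N8-N3. The optimised structures have C2-N8 at 2.12 Å and C2-C9 at 1.57 Å and N8-N3 at 1.80 Å at the transition state of the formyl member, C2-N8 at 2.17 Å and C2-C9 at 1.58 Å and N8-N3 at 1.77 Å at the transition state of the phenyl member and C2-N8 at 2.17 Å and C2-C9 at 1.59 Å and N8-N3 at 1.77 Å at the transition state of the 2-chlorophenyl member.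

One more question: what charge sits on C2 with a carbonyl carbon, an unsaturated ring and an open chain attached? The calculation places a charge of -0.06 e on C2 at the transition state of the formyl member, then a charge of 0.00 e on C2 at the transition state of the phenyl member and a charge of 0.02 e on C2 at the transition state of the propyl member.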